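In `O=[C:4]=[CH:5]Br`, C4 carries a doubly bonded oxygen and is joined to C5 by a second double bond, while C5 carries the bromine and one hydrogen. In `COC(=O)[CH:3]=[O:6]`, C3 is an aldehyde carbon: it carries one hydrogen and the ester group, and it is doubly bonded to O6. Two bonds form in this step. C5-C3 joins the bromine-bearing carbon to the ester-bearing carbon, and C4-O6 joins the former aldehyde oxygen to the carbon of the other molecule. C5-C4 drops to a single bond, and C3-O6 drops to a single bond. The product `COC(=O)[C@H:3]1[O:6][C:4](=O)[C@H:5]1Br` has a four-membered ring of C3, C5, C4 and O6, with the ester group on C3, the bromine on C5 and a doubly bonded oxygen on C4.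

The saddle point, with the ester carbonyl group s-trans to the reacting C3-O6 bond, and the minima on both sides were optimised at B3LYP-D3(BJ)/def2-SVP in the gas phase. Every other level named below is a single point on those structures. How high is the barrier of this step, and what does each of the other levels give for the same saddle point? In what comes, energies are given in electronic energy at B3LYP-D3(BJ)/def2-SVP in the gas phase, unless something else is named, and a barrier is counted from the separated molecules. The calculation finds a barrier of 12.6 kcal/mol in electronic energy above the separated molecules at B3LYP-D3(BJ)/def2-SVP in the gas phase. The next level changes the basis set, and its single points yield a barrier of 15.3 kcal/mol in electronic energy above the separated molecules at B3LYP-D3(BJ)/def2-TZVP//B3LYP-D3(BJ)/def2-SVP in the gas phase. The last level changes the functional name and returns to the first basis set, and there the saddle point stands at a barrier of 11.4 kcal/mol in electronic energy above the separated molecules at PBE0-D3(BJ)/def2-SVP//B3LYP-D3(BJ)/def2-SVP in the gas phase.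

Now the two sides of the step, reactants and ring product. Their energy difference starts from a -38.3 kcal/mol reaction energy in electronic energy between the separate, relaxed molecules of the two sides at B3LYP-D3(BJ)/def2-SVP in the gas phase. The single points with the second basis set yield a -32.6 kcal/mol reaction energy in electronic energy between the separate, relaxed molecules of the two sides at B3LYP-D3(BJ)/def2-TZVP//B3LYP-D3(BJ)/def2-SVP in the gas phase. The single points with the second functional name yield a -46.4 kcal/mol reaction energy in electronic energy between the separate, relaxed molecules of the two sides at PBE0-D3(BJ)/def2-SVP//B3LYP-D3(BJ)/def2-SVP in the gas phase.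

How far does each single-point barrier stand from the barrier at the level of the optimisation? Taking the levels in the same order, going from B3LYP-D3(BJ)/def2-SVP to B3LYP-D3(BJ)/def2-TZVP//B3LYP-D3(BJ)/def2-SVP, in electronic energy in the gas phase, raises the barrier, counted from the separated molecules, by 2.7 kcal/mol. For the remaining level, going from B3LYP-D3(BJ)/def2-SVP to PBE0-D3(BJ)/def2-SVP//B3LYP-D3(BJ)/def2-SVP, in electronic energy in the gas phase, lowers the barrier, counted from the separated molecules, by 1.3 kcal/mol.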